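`C[C:3](=[CH2:7])[O:1][CH2:8]/[CH:6]=[CH:2]/c1ccccc1Cl`

A: Here are the two bonds to make and break, C7-C2 and O1-C8, in the step as drawn: `C[C:3](=[CH2:7])[O:1][CH2:8]/[CH:6]=[CH:2]/c1ccccc1Cl>>C[C:3]([CH2:7][C@@H:2](c1ccccc1Cl)[CH:6]=[CH2:8])=[O:1]`. C7-C2 forms and O1-C8 breaks.

B: What happens along the rest of the chain?

A: C3-O1 rises to a double bond and C7-C3 drops to a single bond. That end of the chain is then a ketone, with the methyl group on C3. At the other end C8-C6 rises to a double bond and C6-C2 drops to a single bond. C2 keeps its chlorinated benzene ring, carries a terminal vinyl group in the product and is a stereocentre there. The step drawn here, read from left to right, is a Claisen-type [3,3]-sigmatropic rearrangement of an allyl vinyl or allyl aryl ether, sulfide or amine.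

B: Where was the geometry found?

A: The saddle point and the minima on both sides were optimised at B3LYP-D3(BJ)/def2-SVP in gas phase. At the saddle point the reacting atoms form a ring of six atoms, in a boat shape. Every other level is a single point on those structures.

B: Then two questions are open. How high is the barrier at the level of the geometry, and what does each other level give for this saddle point?

A: Before any number, energies are given in electronic energy at B3LYP-D3(BJ)/def2-SVP in the gas phase and a barrier is counted from the reactant at its lowest located minimum, unless something else is named. The calculation gives a 28.1 kcal/mol barrier above the reactant at its lowest located minimum, in electronic energy at B3LYP-D3(BJ)/def2-SVP in the gas phase.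

B: Stay with the basis set of that level and turn to the other functionals. What comes out?

A: The single point with the dispersion term left out gives a 34.0 kcal/mol barrier above the reactant at its lowest located minimum, in electronic energy at B3LYP/def2-SVP//B3LYP-D3(BJ)/def2-SVP in the gas phase. The next single point, on another functional, stands at a 36.1 kcal/mol barrier above the reactant at its lowest located minimum, in electronic energy at ωB97X-D/def2-SVP//B3LYP-D3(BJ)/def2-SVP in the gas phase.

B: And a change of basis set, with the rest of the level kept?

A: That single point comes to a 26.9 kcal/mol barrier above the reactant at its lowest located minimum, in electronic energy at B3LYP-D3(BJ)/6-31G(d)//B3LYP-D3(BJ)/def2-SVP in the gas phase.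

B: Now the reaction energies, in the same order of levels.

A: The level of the geometry gives a reaction energy that comes to -15.6 kcal/mol between the reactant and the product, each at its lowest located minimum, in electronic energy at B3LYP-D3(BJ)/def2-SVP in the gas phase. Next comes a reaction energy that comes to -10.9 kcal/mol between the reactant and the product, each at its lowest located minimum, in electronic energy at B3LYP/def2-SVP//B3LYP-D3(BJ)/def2-SVP in the gas phase. Then stands a reaction energy that comes to -18.3 kcal/mol between the reactant and the product, each at its lowest located minimum, in electronic energy at ωB97X-D/def2-SVP//B3LYP-D3(BJ)/def2-SVP in the gas phase. The single point with the other basis set has a reaction energy that comes to -16.1 kcal/mol between the reactant and the product, each at its lowest located minimum, in electronic energy at B3LYP-D3(BJ)/6-31G(d)//B3LYP-D3(BJ)/def2-SVP in the gas phase.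

B: Now the shifts of the barrier, each against the level of the geometry. What does the dispersion term do?

A: At B3LYP-D3(BJ)/def2-SVP, in electronic energy, the D3(BJ) dispersion term lowers the barrier, counted from the reactant at its lowest located minimum, by 5.9 kcal/mol.

B: And the other functional?

A: In electronic energy in the gas phase, the change from B3LYP-D3(BJ)/def2-SVP to ωB97X-D/def2-SVP//B3LYP-D3(BJ)/def2-SVP raises the barrier, counted from the reactant at its lowest located minimum, by 8.0 kcal/mol.

B: And the other basis set?

A: In electronic energy in the gas phase, the change from B3LYP-D3(BJ)/def2-SVP to B3LYP-D3(BJ)/6-31G(d)//B3LYP-D3(BJ)/def2-SVP lowers the barrier, counted from the reactant at its lowest located minimum, by 1.2 kcal/mol.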